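Take `O=C1CC[N+:1](=[CH2:7])[N-:4]1.CCC[CH:5]=[CH2:8]>>CCC[C@H:5]1[N:4]2C(=O)CC[N:1]2[CH2:7][CH2:8]1`: the bonds to make are C7-C8 and N4-C5, and C7-N1 and C8-C5 each drops to a single bond. The step drawn here, read from left to right, is a 1,3-dipolar cycloaddition of an azomethine imine to an alkene. The azomethine imine `[CH2:7]=[N+:1]1CCC(=O)[N-:4]1` is a five-membered ring of a carbonyl carbon, two methylene carbons and two adjacent nitrogens, N1 and N4. N1 carries the positive charge and a double bond out of the ring to the methylene end C7. N4 carries the negative charge and is bonded to N1 and to the carbonyl carbon. The alkene `[CH2:8]=[CH:5]CCC` is terminal: C8 is a methylene end with two hydrogens, and C5 bears one hydrogen and a propyl group. The product `CCC[C@@H:5]1[CH2:8][CH2:7][N:1]2CCC(=O)[N:4]12` has a new five-membered ring of N1, N4, C5, C8 and C7, fused to the old ring along the bond between the two nitrogens. Both nitrogens are neutral in it, and C5 is a new stereocentre holding N4, C8, the propyl group and one hydrogen. Both barriers are electronic energies in the gas phase, counted from the separated molecules, on geometries from B3LYP-D3(BJ)/def2-SVP. The transition state computed for this step is the endo one; the exo one lies lower in energy. Between B3LYP/def2-SVP and B3LYP-D3(BJ)/def2-SVP this step's barrier moves by -8.4 kcal/mol: from 12.7 kcal/mol to 4.3 kcal/mol. Computed alike, 339 steps of its class show a median move of -9.6 kcal/mol; eight of ten moves range from -10.8 kcal/mol to -8.3 kcal/mol: this step lies inside that span. What carries over to a next step computed alike is the barrier at B3LYP/def2-SVP plus the class's median, with an allowance of 1.3 kcal/mol, as an estimate of the barrier at B3LYP-D3(BJ)/def2-SVP: the sum lay that near in eight of ten or more of the steps counted. The bare distance between this step's two barriers is 8.4 kcal/mol; counting the median in, the sum is 3.1 kcal/mol, the distance 1.2 kcal/mol: within the allowance. This step belongs to the 339 steps counted.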